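I start with the groups in the drawing: `CC(C)(C)[C:4]#[N+:7][N-:9][C:6](C)=[O:2]>>CC(C)(C)[c:4]1[o:2][c:6](C)[n:9][n:7]1`. A tert-butyl group sits on C4, and C4 is joined by a triple bond to N7. A methyl group sits on C6, the carbonyl carbon, and O2 is the carbonyl oxygen. N7 carries the formal plus charge and N9 the formal minus charge, and the two are bonded to each other.

The step drawn here, read from left to right, is a ring closure of an N-acyl nitrile imine to a 1,3,4-oxadiazole.

Now I count the changes. C4-O2 forms, and no bond breaks as drawn. The product is a five-membered ring with no formal charges. N9-C6 rises to a double bond. C6-O2 drops to a single bond. C4-N7 goes from a triple bond to a double bond as drawn.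

My questions are clear. How close has O2 come to C4 at the saddle point? How far has each bond moved there? Do the charges on the two closing atoms shift on the way? How high is the climb, and where does the step end?

By bond order is meant the Wiberg bond order in the IAO basis, by charge the IAO charge, at B3LYP-D3(BJ)/def2-SVP.

I take the new bond. The calculation finds a C4-O2 distance of 2.38 Å at the transition state, against a C4-O2 distance of 1.37 Å at the product end of the path. Its order comes next: I read a C4-O2 bond order of 0.18 at the transition state, and C4-O2 has covered 13% of the way to its product bond order. The bonds around it stand at an N9-C6 bond order of 1.24, a C4-N7 bond order of 2.31 and a C6-O2 bond order of 1.62. I place the saddle point now. The transition state is early. Along the path the bonds change in one stage.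

Now the closing atoms. The optimised structures put 0.08 e on C4 at the reactant end of the path and 0.18 e on C4 at the transition state. They put -0.49 e on O2 at the reactant end of the path and -0.49 e on O2 at the transition state.

I turn to the height of the step. What follows is electronic energy at ωB97M-V/def2-TZVP on geometries from B3LYP-D3(BJ)/def2-SVP in the gas phase wherever nothing else is named, with each barrier counted from the minimum at the reactant end of the path. The calculation puts the step at a 3.4 kcal/mol barrier in electronic energy above the minimum at the reactant end of the path at ωB97M-V/def2-TZVP//B3LYP-D3(BJ)/def2-SVP in the gas phase. And the end of the path? The ring closure ends with a reaction energy in electronic energy between the minima at the two ends of the path at ωB97M-V/def2-TZVP//B3LYP-D3(BJ)/def2-SVP in the gas phase that comes to -40.8 kcal/mol.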